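A: Take the bonds to be made and broken in `CS[C:5](=[S:8])[O:1][C:2](C)(C)[CH2:9]COC(C)=O>>CS[C:5]([SH:8])=[O:1].CC(=O)OC[CH:9]=[C:2](C)C`: H9-S8 forms, while H9-C9 and C2-O1 break.

B: So H9 moves from C9 to S8, and O1 comes away from C2. What else changes in the drawing?

A: C9-C2 rises to a double bond, O1-C5 rises to a double bond, and C5-S8 drops to a single bond.

B: And what comes out on the right?

A: Two molecules. One holds C5 with its methylthio group, O1, S8 and H9. The other is the alkene, in which C2 keeps its two methyl groups. The ester group at the end of the chain stands alike on both sides.

B: What class of step is this?

A: The step drawn here, read from left to right, is a Chugaev elimination.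

B: And the saddle point?

A: There the reacting atoms H9, S8, C5, O1, C2 and C9 form a ring of six atoms. The saddle point and the minima on both sides were optimised at B3LYP-D3(BJ)/def2-SVP, in the gas phase. Every other level here is a single point on those structures.

B: Then three questions are open. How high is the barrier at the level of the geometry? What is the reaction energy there? And what do the other levels give for each?

A: The setting, unless another is named: electronic energy, B3LYP-D3(BJ)/def2-SVP, the gas phase, with a barrier measured from the reactant at its lowest located minimum. The calculation finds a 28.8 kcal/mol barrier in electronic energy above the reactant at its lowest located minimum at B3LYP-D3(BJ)/def2-SVP in the gas phase. For the two sides of the step it has a reaction energy that comes to 15.9 kcal/mol in electronic energy between the separate, relaxed molecules of the two sides at B3LYP-D3(BJ)/def2-SVP in the gas phase.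

B: Now the single points at M06-2X/6-311+G(d,p). What do they give?

A: Those single points give a 34.2 kcal/mol barrier in electronic energy above the reactant at its lowest located minimum at M06-2X/6-311+G(d,p)//B3LYP-D3(BJ)/def2-SVP in the gas phase. Beside that barrier stands a reaction energy that comes to 15.8 kcal/mol in electronic energy between the separate, relaxed molecules of the two sides at M06-2X/6-311+G(d,p)//B3LYP-D3(BJ)/def2-SVP in the gas phase.

B: What is the shift in the barrier against the level of the geometry?

A: In electronic energy in the gas phase, the change from B3LYP-D3(BJ)/def2-SVP to M06-2X/6-311+G(d,p)//B3LYP-D3(BJ)/def2-SVP raises the barrier, counted from the reactant at its lowest located minimum, by 5.4 kcal/mol.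

B: Next comes M06-2X/def2-TZVP, on the same structures. What are its two values?

A: This time the calculation has a 35.1 kcal/mol barrier in electronic energy above the reactant at its lowest located minimum at M06-2X/def2-TZVP//B3LYP-D3(BJ)/def2-SVP in the gas phase. With it goes a reaction energy that comes to 13.6 kcal/mol in electronic energy between the separate, relaxed molecules of the two sides at M06-2X/def2-TZVP//B3LYP-D3(BJ)/def2-SVP in the gas phase.

B: And the shift in the barrier for this one?

A: In electronic energy in the gas phase, the change from B3LYP-D3(BJ)/def2-SVP to M06-2X/def2-TZVP//B3LYP-D3(BJ)/def2-SVP raises the barrier, counted from the reactant at its lowest located minimum, by 6.3 kcal/mol.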